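The drawing `O=C1CC[N+:5](=[CH2:3])[N-:4]1.CCO[C:6](C)=[CH2:8]>>CCO[C@@:6]1(C)[CH2:3][N:5]2CCC(=O)[N:4]2[CH2:8]1` shows which groups sit at the reacting atoms. One molecule is a five-membered ring that holds N4 and N5 side by side. N4 carries the formal negative charge and is bonded to the carbonyl carbon of the ring; N5 carries the formal positive charge, a ring methylene group and a double bond to the methylene carbon C3. The other molecule has a terminal double bond: C8 is a methylene end, and C6 bears both an ethoxy group and a methyl group.

The labels mark what must happen. Two bonds form, C3-C6 and N4-C8, and a new five-membered ring closes through C3, C6, C8, N4 and N5. C3-N5 drops to a single bond, C6-C8 drops to a single bond, and the drawn product carries neither formal charge.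

As drawn, from left to right, this step is a 1,3-dipolar cycloaddition of an azomethine imine to an alkene.

The saddle point of this step has the exo shape. It and the minima on both sides were optimised at B3LYP-D3(BJ)/def2-SVP, and every other level named below is a single point on those geometries. How high is the barrier to making the two new bonds, and how far does that number differ from level to level? What energy separates the two sides of the reaction at each level? The level is B3LYP-D3(BJ)/def2-SVP in the gas phase, the energies are given in electronic energy and a barrier is counted from the separated molecules, unless something else is named.

The shifts come first, one level at a time. Set against B3LYP-D3(BJ)/def2-SVP, B3LYP/6-31G(d)//B3LYP-D3(BJ)/def2-SVP raises the barrier, counted from the separated molecules, by 9.6 kcal/mol; both barriers are in electronic energy in the gas phase. The dispersion term is a matter of its own, and at B3LYP-D3(BJ)/def2-SVP, in electronic energy, the D3(BJ) dispersion term lowers the barrier, counted from the separated molecules, by 10.3 kcal/mol. Three further levels remain, taken one after another. Set against B3LYP-D3(BJ)/def2-SVP, M06-2X/def2-TZVP//B3LYP-D3(BJ)/def2-SVP raises the barrier, counted from the separated molecules, by 6.3 kcal/mol; both barriers are in electronic energy in the gas phase. The next level in the series carries its own shift: set against B3LYP-D3(BJ)/def2-SVP, ωB97M-V/def2-TZVP//B3LYP-D3(BJ)/def2-SVP raises the barrier, counted from the separated molecules, by 5.0 kcal/mol; both barriers are in electronic energy in the gas phase. For the last of the three, set against B3LYP-D3(BJ)/def2-SVP, ωB97X-D/def2-TZVP//B3LYP-D3(BJ)/def2-SVP raises the barrier, counted from the separated molecules, by 7.0 kcal/mol; both barriers are in electronic energy in the gas phase.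

What, then, are the barriers themselves? With the saddle point and the minima on both sides kept as optimised at B3LYP-D3(BJ)/def2-SVP, the barrier in electronic energy above the separated molecules in the gas phase comes to 14.2 kcal/mol at B3LYP-D3(BJ)/def2-SVP, 23.8 kcal/mol at B3LYP/6-31G(d), 24.5 kcal/mol at B3LYP/def2-SVP, 20.5 kcal/mol at M06-2X/def2-TZVP, 19.2 kcal/mol at ωB97M-V/def2-TZVP and 21.2 kcal/mol at ωB97X-D/def2-TZVP.

Now the two sides of the reaction, the separate starting molecules and the bicyclic product. The calculation arrives at a reaction energy of -36.1 kcal/mol at B3LYP-D3(BJ)/def2-SVP in the gas phase, in electronic energy, between the separate, relaxed molecules of the two sides. Then comes a reaction energy of -27.1 kcal/mol at B3LYP/6-31G(d)//B3LYP-D3(BJ)/def2-SVP in the gas phase, in electronic energy, between the separate, relaxed molecules of the two sides. Next stands a reaction energy of -27.6 kcal/mol at B3LYP/def2-SVP//B3LYP-D3(BJ)/def2-SVP in the gas phase, in electronic energy, between the separate, relaxed molecules of the two sides. The series continues with a reaction energy of -35.4 kcal/mol at M06-2X/def2-TZVP//B3LYP-D3(BJ)/def2-SVP in the gas phase, in electronic energy, between the separate, relaxed molecules of the two sides. It closes with a reaction energy of -38.7 kcal/mol at ωB97M-V/def2-TZVP//B3LYP-D3(BJ)/def2-SVP in the gas phase, in electronic energy, between the separate, relaxed molecules of the two sides and a reaction energy of -36.4 kcal/mol at ωB97X-D/def2-TZVP//B3LYP-D3(BJ)/def2-SVP in the gas phase, in electronic energy, between the separate, relaxed molecules of the two sides. Endo and exo go by the alkene's methyl group here, and not by its ether group.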